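Bond making and bond breaking at ruthenium define this step: `[Ru:6]<-1(=[CH:1]c2ccc(F)cc2)(<-[CH:5](Cc2c(OCC=C)ccc(NC(C3CCC3)=O)c2)=[CH2:2]1)([Cl:3])(<-[C]1N(C)C(=C(N1C)C)C)[Cl:4]>>[Ru:6]1([C@H:1](c2ccc(cc2)F)[CH2:2][C@H:5]1Cc1cc(NC(C2CCC2)=O)ccc1OCC=C)([Cl:3])([Cl:4])<-[C]1N(C)C(C)=C(C)N1C`. As drawn, C1-C2 forms; the side-on hold of the alkene gives way to a bond from C5 to Ru6. The step is a cycloaddition of a bound alkene to a ruthenium-carbon double bond. In the starting complex Ru6 holds a tetramethyl imidazolylidene carbene and two chloride ligands. The neural network potential OrbMol v2 provided both energies and geometries; OrbMol v2 aims to copy ωB97M-V/def2-TZVPD, and a small network taught at this level on similar steps corrected energies and geometries alike. The complex was taken as a singlet at all three points. C1 carries a para-fluorophenyl ring, C2 is a terminal methylene, and C5 bears a benzyl arm whose ring holds an allyl ether and a cyclobutane carboxamide. The product holds a four-membered ring of Ru6, C1, C2 and C5. At the end C2 is within reach of Ru6, a contact that is not drawn.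

The forecaster saw the structures, the type of step, the method and a remark on the start, and no number. The forecaster reasoned that the start was already a bound alkene complex, so that only the closure itself counted and no cost of alkene capture or ligand loss entered. It judged such a closure easy on ruthenium with a strongly donating carbene, which pushes electron density into the metal and stabilises the crowded four-membered product, and it took the small tetramethyl imidazolylidene, with no bulky wings, to add little resistance. It expected two features to raise the barrier somewhat: the fluorophenyl ring on C1 had to give up part of its conjugation with the metal-carbon double bond as C1 pyramidalised, and the benzylic arm on C5 put substituents on both metal-bound carbons of the forming ring, which had to avoid each other and the chlorides. It counted the unhindered terminal methylene at C2 as the best partner for C1, and it gave the para fluorine and the remote amide and allyl ether groups no real part. It expected the chlorides to move towards a trans arrangement, or stay near one, at modest cost. It placed the barrier a little above that of the unsubstituted parent case. It reasoned that a nearly thermoneutral closure put the saddle point early to central, with C1-C2 still well above a full bond.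

The electronic energies hold no zero-point energy. The scale is gas-phase electronic energy, from the first minimum. The calculation places a saddle point 6.4 kcal/mol above the start. A single starting conformer lies behind the barrier. The guess of 8.0 kcal/mol for the barrier ended up 1.6 kcal/mol too high. The end lies at 0.8 kcal/mol against the start, which counts as level. At the transition state Ru6-C1 comes to 1.86 Å; it is 1.82 Å in the reactant form and 1.96 Å in the product form. C5-C2 is 1.36 Å in the reactant form, 1.42 Å at the transition state and 1.59 Å in the product form. Ru6-C5 goes from 2.11 Å in the transition structure to 1.94 Å in the product form. Ru6-C2 moves from 2.27 Å at the transition state to 2.20 Å in the product form. The angle C1-Ru6-C5 reads 97° at the transition state, against 112° in the reactant form and 89° in the product form. In the reactant form the angle Cl4-Ru6-Cl3 is 166°, at the transition state 168°, in the product form 174°. C1-C2 is 2.07 Å in the transition structure and 1.58 Å in the product form. For C1-C2 in the transition structure the guess was 2.15 Å, 0.08 Å too long.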